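`Cl[C:9]1=[CH:3][CH:2]=[CH:5]C1.COC(=O)C[CH:4]=[O:7]`

I start with the groups. Chlorine sits on C9 of the ring in `Cl[C:9]1=[CH:3][CH:2]=[CH:5]C1`. C9 and C5 are the two ends of the diene, and one ring methylene joins them. The partner is `COC(=O)C[CH:4]=[O:7]`. C4 carries a hydrogen and the double bond to O7, and its other neighbour is a methylene that leads to the ester group. The whole step is `Cl[C:9]1=[CH:3][CH:2]=[CH:5]C1.COC(=O)C[CH:4]=[O:7]>>COC(=O)C[C@@H:4]1[C@@H:5]2C[C@@:9](Cl)([CH:3]=[CH:2]2)[O:7]1`.

The step drawn here, read from left to right, is a hetero-Diels-Alder reaction of a diene with a heterodienophile.

I commit to the bookkeeping now. C5-C4 forms. C9-O7 forms. C2-C3 rises to a double bond. C4-O7 drops to a single bond. C5-C2 drops to a single bond. C3-C9 drops to a single bond. The reacting atoms form a ring of six atoms at the transition state, and the approach is exo.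

How high should the climb be? The forecaster reasoned that the ester group would activate the aldehyde only mildly through induction. It reasoned that the ring would keep the diene ends close together. The forecaster expected the addition across the carbon-oxygen double bond to cost more than the all-carbon analog.

And the overall energy? The forecaster reasoned that trading two pi bonds for two sigma bonds would release energy. It thought the strong carbon-oxygen pi bond and the new ring would shrink that gain compared with an alkene partner. It also expected the chlorine beside the ring oxygen to give the product some stabilization.

Time for numbers, and I fix the convention: unless the sentence names something else, read every energy as electronic energy at ωB97M-V/def2-TZVP on geometries from B3LYP-D3(BJ)/def2-SVP in the gas phase and every barrier as measured from the separated molecules. For this saddle point the calculation gives a barrier of 19.5 kcal/mol in electronic energy above the separated molecules at ωB97M-V/def2-TZVP//B3LYP-D3(BJ)/def2-SVP in the gas phase. The blind forecast of 25.0 kcal/mol for the barrier in electronic energy above the separated molecules at ωB97M-V/def2-TZVP//B3LYP-D3(BJ)/def2-SVP in the gas phase lies 5.5 kcal/mol over the calculated value.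

Now I ask where the count begins. I move the zero to the reactant end of the path. There I get a barrier of 25.0 kcal/mol in electronic energy above the complex of the two partners at ωB97M-V/def2-TZVP//B3LYP-D3(BJ)/def2-SVP in the gas phase.

I also want the distance between the two zeros at the level of the geometry. Counted from the complex of the two partners the barrier in electronic energy at B3LYP-D3(BJ)/def2-SVP in the gas phase is 8.0 kcal/mol higher than counted from the separated molecules. Keep basis-set superposition in mind: with a double-zeta basis, partners that sit close use each other's basis functions, so the complex and the saddle point both come out a few kcal/mol too low relative to the separated molecules.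

Next I keep the structures and change only the level. Level after level on the same structures (the saddle point and the minima on both sides, from B3LYP-D3(BJ)/def2-SVP), the barrier in electronic energy above the separated molecules in the gas phase reads 15.5 kcal/mol at B3LYP-D3(BJ)/def2-SVP, 14.7 kcal/mol at B3LYP-D3(BJ)/6-31G(d), 19.4 kcal/mol at B3LYP-D3(BJ)/def2-TZVP, 15.6 kcal/mol at PBE0-D3(BJ)/def2-TZVP and 19.5 kcal/mol at ωB97M-V/def2-TZVP. I take the shifts one at a time. To begin, with B3LYP-D3(BJ)/def2-SVP as the reference, B3LYP-D3(BJ)/6-31G(d)//B3LYP-D3(BJ)/def2-SVP moves the barrier, counted from the separated molecules, by no more than 0.8 kcal/mol, in electronic energy in the gas phase: the two values count as about the same. Then, with B3LYP-D3(BJ)/def2-SVP as the reference, B3LYP-D3(BJ)/def2-TZVP//B3LYP-D3(BJ)/def2-SVP gives a barrier, counted from the separated molecules, that is 3.9 kcal/mol higher, in electronic energy in the gas phase. Finally, with B3LYP-D3(BJ)/def2-SVP as the reference, PBE0-D3(BJ)/def2-TZVP//B3LYP-D3(BJ)/def2-SVP moves the barrier, counted from the separated molecules, by no more than 0.1 kcal/mol, in electronic energy in the gas phase: the two values count as about the same.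

Where does the step lead? The step delivers a reaction energy of -15.0 kcal/mol in electronic energy between the separate, relaxed molecules of the two sides at ωB97M-V/def2-TZVP//B3LYP-D3(BJ)/def2-SVP in the gas phase. The blind forecast of -17.0 kcal/mol for the reaction energy in electronic energy between the separate, relaxed molecules of the two sides at ωB97M-V/def2-TZVP//B3LYP-D3(BJ)/def2-SVP in the gas phase lies 2.0 kcal/mol under the calculated value and counts as a hit. The path has a reaction energy of -9.5 kcal/mol in electronic energy between the minima at the two ends of the path at ωB97M-V/def2-TZVP//B3LYP-D3(BJ)/def2-SVP in the gas phase. I also note a reaction energy of -3.5 kcal/mol in electronic energy between the minima at the two ends of the path at B3LYP-D3(BJ)/def2-SVP in the gas phase.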